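`CO[CH:6]=[C:2]=O.C1C[CH:8]=[CH:3]O1`

The bonds to be made are C6-C8 and C2-C3, both read from the reaction as drawn: `CO[CH:6]=[C:2]=O.C1C[CH:8]=[CH:3]O1>>CO[C@@H:6]1[C:2](=O)[C@@H:3]2OCC[C@H:8]12`. The step drawn here, read from left to right, is a [2+2] cycloaddition of a ketene with an alkene to a cyclobutanone. In the ketene, C6 is doubly bonded to C2, and C2 is doubly bonded to an oxygen. C6 bears a methoxy group and one hydrogen. The alkene partner is a five-membered ring containing one oxygen, and its double bond joins C3 to C8. C3 bears the ring oxygen and one hydrogen, while C8 bears a ring methylene group and one hydrogen. No bond is drawn as breaking: C6-C2 drops to a single bond, and C3-C8 drops to a single bond. The product holds a new four-membered carbocycle of C6, C2, C3 and C8, fused to the five-membered ring along C3-C8. In it C2 is the ketone carbon, C6 is a saturated carbon bearing the methoxy group, and C3 and C8 are the saturated fusion carbons. The drawing fixes the configuration at C6, C3 and C8. Counted from the separated molecules: electronic energies, gas phase, geometries from B3LYP-D3(BJ)/def2-SVP throughout. The barrier of this step: 9.8 kcal/mol at B3LYP-D3(BJ)/def2-SVP; 13.3 kcal/mol at B3LYP-D3(BJ)/def2-TZVP; the move, +3.5 kcal/mol. Of its class 76 steps are computed alike: for them that move has a median of +2.8 kcal/mol, and eight of ten lie between +2.0 kcal/mol and +4.0 kcal/mol: this step lies inside that span. What carries over to a next step computed alike is the barrier at B3LYP-D3(BJ)/def2-SVP plus the class's median, with an allowance of 1.2 kcal/mol, as an estimate of the barrier at B3LYP-D3(BJ)/def2-TZVP: eight of ten or more of the counted steps lay inside. With nothing added this step's barriers at B3LYP-D3(BJ)/def2-SVP and at B3LYP-D3(BJ)/def2-TZVP lie 3.5 kcal/mol apart; the sum with the median, 12.6 kcal/mol, is 0.7 kcal/mol off, within the allowance. The 76 steps counted include this step.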